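In `[H]/N=[CH:3]/[CH:8]=C.[H]/N=[C:5](\C)[NH2:9]>>[H]/N=[C:5](\C)[CH:8]=C.[H]/N=[CH:3]/[NH2:9]`, C5-C8 forms, N9-C3 forms, C3-C8 breaks and C5-N9 breaks in the same step. Its class: steps of two public data sets, computed anew, in which bonds between the same elements form, break and change their order in the same pattern. One reactant is the imine of propenal: a nitrogen carrying one hydrogen is double-bonded to C3, and C3 bears one hydrogen and the vinyl carbon C8. C8 carries one hydrogen and a terminal methylene group joined to it by a double bond. The other reactant is acetamidine, in which C5 bears a methyl group, a doubly bonded nitrogen with one hydrogen, and the amino nitrogen N9, which carries two hydrogens. In the imine, C3-C8 is the single bond between the imine carbon and the vinyl group. In the amidine, C5-N9 is the single bond between the amidine carbon and the amino group. C5-C8 forms between the amidine carbon and the vinyl carbon, and N9-C3 forms between the amino nitrogen and the imine carbon. At the saddle point the reacting atoms C3, C8, C5 and N9 form a ring of four atoms, in which C3 and C5 are joined through C8 on one side and through N9 on the other. The methyl group on C5, the doubly bonded nitrogens on C3 and C5, and the terminal methylene group on C8 stand outside that ring. New in the products are the vinyl group on C5, which now bears the methyl group, its doubly bonded nitrogen and C8, and the amino group on C3, which now bears its hydrogen, its doubly bonded nitrogen and N9. One product is the imine of methyl vinyl ketone, the other formamidine. Gas phase, electronic energies, barriers from the separated molecules; the geometries come from B3LYP-D3(BJ)/def2-SVP. The barrier of this step: 85.0 kcal/mol at B3LYP/def2-SVP; 77.1 kcal/mol at B3LYP-D3(BJ)/def2-SVP; the move, -7.9 kcal/mol. The 34 steps of its class computed alike show -8.1 kcal/mol in the median for that change, eight of ten between -9.6 kcal/mol and -6.8 kcal/mol: this step lies inside that span. The barrier at B3LYP/def2-SVP with the class's median added came within 1.5 kcal/mol of the barrier at B3LYP-D3(BJ)/def2-SVP in eight of ten or more of these steps: allow for as much on a next step of the class. On this step itself 85.0 kcal/mol with the median added gives 76.9 kcal/mol, 0.2 kcal/mol from the 77.1 kcal/mol at B3LYP-D3(BJ)/def2-SVP: within that allowance; without the median added the miss is 7.9 kcal/mol; this step is one of the 34 steps counted.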